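How far along are the two new ring bonds when this step reaches its saddle point, and what does getting there cost?

Start from the drawing: `CC(=O)[C:7]#[N+:4][O-:6].C[C@H](Br)[CH:3]=[O:1]>>CC(=O)[C:7]1=[N:4][O:6][C@H:3]([C@H](C)Br)[O:1]1`.

As drawn, from left to right, this step is a 1,3-dipolar cycloaddition of a nitrile oxide to a carbonyl group.

Partner A is `CC(=O)[C:7]#[N+:4][O-:6]`, which bears N4, O6 and C7, and partner B is `C[C@H](Br)[CH:3]=[O:1]`, which bears O1 and C3.

Two bonds form, C7-O1 and O6-C3, and each joins one partner to the other. The product has a ring of five atoms: C7, N4, O6, C3 and O1. As drawn, nothing is cut outright. O1-C3 drops to a single bond, and the triple bond C7-N4 of the reactant appears as a double bond in the product. N4-O6 is drawn single on both sides, while the formal charges on N4 and O6 are gone in the product. Now the neighbours: C7 bears the acetyl group, whose carbonyl stays untouched in the drawing, and C3 bears a hydrogen and a carbon carrying a bromine and a methyl group.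

Open questions. Do the two new bonds run level at the saddle point, or is one further on? How much of the old bonding remains there? Which partner gives electrons? How high is the climb, and where does the step end?

At the saddle point the reacting atoms form a ring of five atoms. The optimised structure has 1.93 Å for C7-O1 and 2.14 Å for O6-C3 at the transition state. For scale, the product end of the path has C7-O1 at 1.36 Å at the product end of the path and O6-C3 at 1.44 Å.

By bond order is meant the Wiberg bond order in the IAO basis, by charge the IAO charge, at B3LYP-D3(BJ)/def2-SVP. The new bonds stand at C7-O1 with a bond order of 0.33 at the transition state and O6-C3 with a bond order of 0.29. How far has each come? C7-O1 has covered 32% of the way to its product bond order, and O6-C3 has covered 31% of the way to its product bond order. C7-O1 and O6-C3 are about equally far along at the transition state. The other ring bonds stand at C7-N4 with a bond order of 2.07 at the transition state, O1-C3 with a bond order of 1.55 and N4-O6 with a bond order of 1.37. The path has a single stage, and this is an early transition state.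

Next, the electrons, starting with the frontier orbitals: the gap from the HOMO of partner A to the LUMO of partner B at B3LYP-D3(BJ)/def2-SVP, 6.0 eV, is larger than the gap from the HOMO of partner B to the LUMO of partner A at B3LYP-D3(BJ)/def2-SVP, 5.1 eV. At the saddle point, partner A has given up 0.05 e of charge at the transition state, and partner B has taken up 0.05 e of charge at the transition state.

Now the energies. The level is ωB97M-V/def2-TZVP//B3LYP-D3(BJ)/def2-SVP in the gas phase and the energies are given in free energy (low modes after Grimme, 1 M), unless something else is named; a barrier is counted from the complex of the two partners. For the climb, the calculation gives a barrier in free energy (low modes after Grimme, 1 M) above the complex of the two partners at ωB97M-V/def2-TZVP//B3LYP-D3(BJ)/def2-SVP in the gas phase that comes to 19.6 kcal/mol.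

What does it cost, in electronic energy, to bend each partner into shape? In the calculation, the 24.9 kcal/mol of electronic energy to distort partner A, the 5.1 kcal/mol of electronic energy to distort partner B and the electronic interaction energy of -22.9 kcal/mol between them add up to the barrier of 7.1 kcal/mol in electronic energy above the separated molecules at B3LYP-D3(BJ)/def2-SVP in the gas phase.

Where does the step end? The path finishes with a -26.3 kcal/mol reaction energy in free energy (low modes after Grimme, 1 M) between the minima at the two ends of the path at ωB97M-V/def2-TZVP//B3LYP-D3(BJ)/def2-SVP in the gas phase.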